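Which bonds are made and which are broken in this step, `C/[CH:1]=[CH:8]\Br.N#Cc1ccc([C:2](=[O:10])[O:9][OH:5])cc1>>C[C@H:1]1[C@@H:8](Br)[O:5]1.N#Cc1ccc([C:2]([OH:10])=[O:9])cc1`?

The step drawn here, read from left to right, is an epoxidation of an alkene by a peracid (the Prilezhaev reaction).

The bonds to be made are C1-O5, C8-O5 and H5-O10, and the bonds to be broken are O5-H5 and O5-O9. Start on the left with the alkene `C/[CH:1]=[CH:8]\Br`, a bromopropene whose double bond joins C1 and C8. C1 carries a methyl group and C8 carries the bromine, and as drawn these two groups stand on the same side of that double bond. Its partner is the peracid `N#Cc1ccc([C:2](=[O:10])[O:9][OH:5])cc1`, a benzene ring with a cyano group para to the peracid group. That peracid group is a chain: C2 is the carbonyl carbon, O10 is its doubly bound oxygen, O9 is the singly bound oxygen, and O5 is the outer oxygen, which carries H5. On the right stands the epoxide `C[C@@H:1]1[O:5][C@@H:8]1Br`, a three-membered ring of two carbons and one oxygen. The ring oxygen is O5, now bound to both C1 and C8, and C1-C8 drops to a single bond. Beside it stands `N#Cc1ccc([C:2](=[O:9])[OH:10])cc1`, para-cyanobenzoic acid, a carboxylic acid. Its acid group comes from the peracid group once O5 has gone: O10 now carries the former H5, so C2-O10 drops to a single bond, and O9-C2 rises to a double bond.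

The geometries, the harmonic frequencies and the energies all come from one level, B3LYP-D3(BJ)/def2-SVP in the gas phase; the two reaction energies told here are taken between the separate, relaxed molecules of the two sides, as the product side's energy less the reactant side's; in this class two molecules become two others; 298.15 K, every species an ideal gas at 1 atm. For this step the calculation gives a reaction energy of -50.0 kcal/mol in electronic energy and of -48.0 kcal/mol in free energy: its correction is +2.0 kcal/mol. By itself the entropy term is +1.0 kcal/mol: no molecule is gained or lost, so little free motion is traded for vibration or back; beside the entropy term stands +1.0 kcal/mol of zero-point energy and thermal enthalpy. Leaving the class aside and counting all 2,071 computed steps in which two molecules become two others, none larger than 23 non-hydrogen atoms, around a median of +1.9 kcal/mol, four in five of the corrections lie from +0.1 kcal/mol to +3.7 kcal/mol; for a step whose class is not counted, that gives: electronic reaction energy plus 1.9 kcal/mol, margin 1.8 kcal/mol. A step run backwards has the opposite correction, though, so that estimate holds only for steps like those counted. Narrowed to this class (503 counted steps) the median correction is +1.9 kcal/mol and four in five fall between +1.4 kcal/mol and +2.4 kcal/mol; this step's own correction lies inside that range. The reaction energy in free energy of a further step of this class is estimated by its electronic reaction energy plus 1.9 kcal/mol, the margin being 0.5 kcal/mol (how far that range reaches from its median); such a margin covers the correction alone and says nothing of how accurate either reaction energy is. This step by the coarser rule: -48.1 kcal/mol, against -48.0 kcal/mol from the calculation, a gap of 0.1 kcal/mol, inside that rule's margin of 1.8 kcal/mol. By the class's rule the estimate is -50.0 kcal/mol plus 1.9 kcal/mol, or -48.1 kcal/mol: a gap of 0.1 kcal/mol to the computed -48.0 kcal/mol, inside that rule's margin of 0.5 kcal/mol; on this step neither rule is the closer.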